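Let us put on the board what the forecaster could see, and what it could not. It had the drawn structures, the list of bonds that change, the shape of the path and the question; no computed number reached it. The reactant is `Fc1ccccc1/[CH:1]=[CH:8]\[CH2:9][O:6][CH:5]=[CH2:4]` and the product is `Fc1ccccc1[C@H:1]([CH2:4][CH:5]=[O:6])[CH:8]=[CH2:9]`.

We read the drawing together. C9 is a methylene carbon bonded to O6. O6 is bonded to C5, and C5 carries a double bond to the terminal carbon C4. On the other side C9 is joined to C8, and C8 has a double bond to C1, the carbon that bears the fluorophenyl ring. In the product C4-C1 is a new bond and O6-C9 is lost. C5-O6 rises to a double bond, and so does C9-C8. C4-C5 drops to a single bond, as does C8-C1. The reacting atoms form a ring of six atoms at the transition state, and the shape asked about is the boat.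

Now the forecast. The forecaster reasoned that the aryl ring on C1 would give up some conjugation with the neighbouring double bond when the new bond arrives. It thought that the same ring would steady some positive character on the allyl part as the carbon-oxygen bond loosens. The forecaster argued that the oxygen would let bond breaking run somewhat in front of bond making. The boat was expected to bind the two fragments less efficiently than a chair, so the barrier was expected to lie above that of the unsubstituted parent. The forming carbon-carbon bond was expected to be still long at the saddle point, and the breaking carbon-oxygen bond was expected to be stretched. In overall character the transition state was expected to be central.

We turn to the optimised saddle point, which carries a single imaginary frequency of 376i cm-1. We begin with the new carbon-carbon contact, where the geometry has a C4-C1 distance of 2.50 Å at the transition state, against a C4-C1 distance of 1.54 Å at the product end of the path. The blind forecast of 2.30 Å for C4-C1 at the transition state came out 0.20 Å too short. Next we look at the bond to oxygen, and here we find an O6-C9 distance of 2.03 Å, set beside an O6-C9 distance of 1.42 Å at the reactant end of the path. On this length, the blind forecast of 1.92 Å for O6-C9 at the transition state came out 0.11 Å too short, which counts as a hit.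

How far have the two bonds come? A word on the measure: by bond order is meant the Wiberg bond order in the IAO basis, by charge the IAO charge, at B3LYP-D3(BJ)/def2-SVP. By that measure, O6-C9 stands at 64% of its change in bond order at the transition state, and C4-C1 stands at 27% of its change in bond order. In the calculation the two forming and breaking bonds have made 45% of their change in bond order on average. As to where the saddle point lies on the path, the blind forecast that the transition state would be central holds: this is a central transition state.

The four bonds that only change their order can be checked at the same point. We have C5-O6 with a bond order of 1.44 at the transition state and C9-C8 with a bond order of 1.46. Across the ring stand C4-C5 with a bond order of 1.51 and C8-C1 with a bond order of 1.45.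

What remains on the board is the height of the climb. Our convention is this: unless something else is named, an energy here is an electronic energy at ωB97M-V/def2-TZVP on geometries from B3LYP-D3(BJ)/def2-SVP in the gas phase, and a barrier is counted from the reactant at its lowest located minimum. For the whole step the computed structures give a reaction energy in electronic energy between the separate, relaxed molecules of the two sides at ωB97M-V/def2-TZVP//B3LYP-D3(BJ)/def2-SVP in the gas phase that comes to -15.7 kcal/mol. How does the functional weigh on the climb? On the geometry's own functional we get a 32.9 kcal/mol barrier in electronic energy above the reactant at its lowest located minimum at B3LYP-D3(BJ)/def2-SVP in the gas phase. A second functional yields a 36.8 kcal/mol barrier in electronic energy above the reactant at its lowest located minimum at PBE0-D3(BJ)/def2-SVP//B3LYP-D3(BJ)/def2-SVP in the gas phase. The reference calculation comes to a 40.1 kcal/mol barrier in electronic energy above the reactant at its lowest located minimum at ωB97M-V/def2-TZVP//B3LYP-D3(BJ)/def2-SVP in the gas phase. The blind forecast of 31.0 kcal/mol for the barrier in electronic energy above the reactant at its lowest located minimum at ωB97M-V/def2-TZVP//B3LYP-D3(BJ)/def2-SVP in the gas phase came out 9.1 kcal/mol too low.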